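Which groups sit on the reacting atoms of `O=[C:3]=[CH:7]F.C[Si](C)(C)CC[CH:9]=[O:4]>>C[Si](C)(C)CC[C@@H:9]1[C@H:7](F)[C:3](=O)[O:4]1`? C7 carries the fluorine and one hydrogen, and a double bond joins it to C3. C3 has no hydrogen: it bears the second double bond of the ketene, the one to its oxygen. In the other molecule, C9 is the aldehyde carbon, with one hydrogen and a double bond to O4. C9 also bears a trimethylsilylethyl group: two methylene groups and a silicon atom with three methyl groups.

Which atoms end up joined? The drawn product answers this: C7 binds C9, and C3 binds O4. These are the two new bonds, C7-C9 and C3-O4. Every atom of the ketene and every atom of the aldehyde stands in the product, and no bond breaks as drawn.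

What becomes of the double bonds? C7-C3 drops to a single bond. C9-O4 drops to a single bond. The oxygen on C3 keeps its double bond in the product.

What ring results? The product as drawn holds a four-membered ring of three carbons and one oxygen, a lactone. Going round it, C3 stands between C7 and O4, and O4 closes back to C9.

What does each atom carry in the product? C3 has three neighbours: its carbonyl oxygen, O4 and C7. C7 has four: the fluorine, the hydrogen, C3 and C9. C9 also has four: its hydrogen, the silicon-bearing chain, C7 and O4. The product is drawn with a defined configuration at C7 and at C9.

How high is the barrier of this step?

Energies are electronic, at B3LYP-D3(BJ)/def2-SVP; the barrier is counted from the complex of the two partners; each number in a solvent rests on single points at the gas-phase geometries and is set against the gas phase; 0.5 kcal/mol or less counts as about the same. The calculation gives this step a barrier of 16.7 kcal/mol in the gas phase.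

Acetonitrile lowers the barrier by 1.9 kcal/mol in the conductor-like model and lowers it by 2.9 kcal/mol in SMD. Toluene lowers the barrier by 1.0 kcal/mol in the conductor-like model and lowers it by 1.9 kcal/mol in SMD. Acetonitrile leaves the barrier 0.9 kcal/mol below where toluene leaves it, both in the conductor-like model.

The charges are IAO charges. The labelled atoms are C3 and C7, the two ketene carbons, and C9 and O4, the aldehyde carbon and oxygen; at them C7-C9 and C3-O4 form, C7-C3 drops to a single bond and C9-O4 drops to a single bond. Signs aside, the labelled atoms bear about as much charge at the transition state as at the reactant end of the path. Take 100 steps computed alike whose labelled atoms bear about as much charge, signs aside, at the transition state: acetonitrile in the conductor-like model lowers the barrier in 54 of them, leaves it about the same in 33 and raises it in 13; this step is among the 54 with the lower barrier; in SMD acetonitrile lowers this step's barrier.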